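What the forecaster had in front of it was the drawn reaction, the bonds that change, the level and the medium; no number from the calculation reached it. The reaction as drawn is `NC(=O)[C:7](CCCC/[CH:2]=[CH:4]/[CH:8]=[CH2:6])=[CH2:5]>>NC(=O)[C@@:7]12CCCC[C@H:2]1[CH:4]=[CH:8][CH2:6][CH2:5]2`. The step drawn here, read from left to right, is an intramolecular Diels-Alder reaction.

On the drawing, the diene is the chain end C2, C4, C8, C6, and the alkene C5-C7 carries the amide group on C7. Four methylene groups link C7 to C2. Two bonds form, C6-C5 and C2-C7. C8-C4 rises to a double bond, while C6-C8, C4-C2 and C5-C7 each drop to a single bond. The product holds two six-membered rings that share one bond, and the amide group stands on a carbon of that shared bond. The path discussed here is the trans one, with the carbonyl group s-trans.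

The forecaster reasoned that the amide group would polarize the alkene. It expected C6 to attack the unsubstituted carbon C5 preferentially, so that C6-C5 would be the shorter of the two forming bonds. C2-C7 should be the longer one, with C7 carrying both the amide group and the tether. The forecaster thought that the tether would keep C2 near C7 and limit the gap between the two bonds. The forecaster judged that the trans fusion, the two substituents on C7 and the s-trans amide would each add to the barrier. Both bonds should be partly formed at the saddle point, and the forecaster concluded that the transition state would be central.

For every energy from here on, the level is ωB97M-V/def2-TZVP//B3LYP-D3(BJ)/def2-SVP in the gas phase and the energies are given in free energy (low modes after Grimme, 1 atm), unless something else is named; a barrier is counted from the reactant at its lowest located minimum. The saddle point of this step has a single imaginary frequency of 444i cm-1, and the path runs in one stage. Of the stretching of the two forming bonds in the imaginary mode, C6-C5 makes up 68%. The step as a whole carries a reaction energy of -34.2 kcal/mol in free energy (low modes after Grimme, 1 atm) between the separate, relaxed molecules of the two sides at ωB97M-V/def2-TZVP//B3LYP-D3(BJ)/def2-SVP in the gas phase. The calculation assigns it a barrier of 30.1 kcal/mol in free energy (low modes after Grimme, 1 atm) above the reactant at its lowest located minimum at ωB97M-V/def2-TZVP//B3LYP-D3(BJ)/def2-SVP in the gas phase. The blind forecast of 28.0 kcal/mol for the barrier in free energy (low modes after Grimme, 1 atm) above the reactant at its lowest located minimum at ωB97M-V/def2-TZVP//B3LYP-D3(BJ)/def2-SVP in the gas phase came out 2.1 kcal/mol too low.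

The geometry of the saddle point comes next, and the optimised structure has C6-C5 at 2.15 Å at the transition state. The forecast of 2.18 Å for C6-C5 came out 0.03 Å too long, which counts as a hit. The partner bond appears as C2-C7 at 2.43 Å. The forecast of 2.40 Å for C2-C7 came out 0.03 Å too short, which counts as a hit. For scale, the finished bonds appear as C6-C5 at 1.54 Å at the product end of the path and C2-C7 at 1.57 Å.

The remaining question is how far the bonds have come at the saddle point; for this, bond orders are Wiberg bond orders in the IAO basis and charges are IAO charges, at B3LYP-D3(BJ)/def2-SVP. The two forming bonds show C6-C5 with a bond order of 0.42 at the transition state and C2-C7 with a bond order of 0.26. Within the chain end the calculation has C8-C4 with a bond order of 1.36, C6-C8 with a bond order of 1.48 and C4-C2 with a bond order of 1.53. The alkene shows C5-C7 with a bond order of 1.46. C6-C5 stands at 42% of its change in bond order, and C2-C7 stands at 27% of its change in bond order. On average the two forming bonds stand at 34% of their change in bond order, and the structure has a synchronicity of 0.78 at the transition state. The blind forecast that the transition state would be central does not hold: this is an early transition state.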